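We begin at the reactant end of the path, before any bond has started to change, and we write the step on the board as drawn: `C[C:6](C)=[S+:7][O-:1].C[C:9]#[C:3]c1ccc([N+](=O)[O-])cc1>>C[C:6]1(C)[S:7][O:1][C:3](c2ccc([N+](=O)[O-])cc2)=[C:9]1C`. The step drawn here, read from left to right, is a 1,3-dipolar cycloaddition of a sulfine (a thiocarbonyl oxide) to an alkyne.

Let us read the left side slowly. In the sulfine, C6 carries two methyl groups and a double bond to S7, and S7 carries O1. The formal charges put a plus on S7 and a minus on O1. In the alkyne, a triple bond joins C9 to C3; C9 carries a methyl group, and C3 carries a benzene ring that bears a nitro group.

Now the right side. C6 still has its two methyl groups, and it is bonded to S7 and to C9. O1 is bonded to S7 and to C3. The ring of the drawn product has five atoms: C6, S7, O1, C3 and C9. Two bonds form, C6-C9 and O1-C3. C6-S7 drops to a single bond. C3 keeps its ring and C9 its methyl group, and the bond between them is drawn double on this side. S7-O1 is drawn single on both sides, and the formal charges on S7 and O1 are gone.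

We want to follow the two new bonds along the path, and for that we fix our terms. Barriers are counted from the complex of the two partners; unless something else is named they are given in electronic energy, in the gas phase, at B3LYP-D3(BJ)/def2-SVP. The charges are IAO charges and the bond orders are of Wiberg's kind, in the IAO basis.

We look at the pairs C6 and C9, and O1 and C3. 4% into the stretch of the path in which the bonds change, the electronic energy at B3LYP-D3(BJ)/def2-SVP in the gas phase stands at 15.2 kcal/mol above the complex of the two partners; C6-C9 is 2.62 Å long (bond order 0.07), O1-C3 is 2.55 Å long (0.05).

Where does the transition state lie? The transition state comes at 35% of the stretch of the path in which the bonds change. Judged by how far the bond changes have come, the transition state is early.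

Which of the two new bonds, C6-C9 or O1-C3, has come further at that saddle point? C6-C9 is further along than O1-C3 at the transition state.

How high is that saddle point? The calculation gives a barrier of 23.8 kcal/mol in electronic energy above the complex of the two partners at B3LYP-D3(BJ)/def2-SVP in the gas phase. Beside it stands a barrier of 30.5 kcal/mol in electronic energy above the complex of the two partners at ωB97M-V/def2-TZVP//B3LYP-D3(BJ)/def2-SVP in the gas phase.

Do C6-C9 and O1-C3 change together or one after the other? Along the path C6-C9 changes before O1-C3. In numbers, C6-C9 reaches half of its change at 42% of the stretch of the path in which the bonds change, and O1-C3 reaches half of its change at 61% of that stretch. Along the path the bonds change in one stage.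

We look once more at C6-C9 and O1-C3. 51% into the stretch of the path in which the bonds change, the electronic energy at B3LYP-D3(BJ)/def2-SVP in the gas phase stands at 19.5 kcal/mol above the complex of the two partners; C6-C9 is 1.93 Å long (bond order 0.65), O1-C3 is 2.12 Å long (0.40). The point at 51% of that stretch is not the path's end: its energy stands 65.2 kcal/mol above the minimum at the product end of the path. The calculation gives a -45.7 kcal/mol reaction energy in electronic energy between the minima at the two ends of the path at B3LYP-D3(BJ)/def2-SVP in the gas phase. The def2-SVP basis is too small for the bonds of oxidised sulfur. On the same geometries the more reliable ωB97M-V/def2-TZVP gives this step a reaction energy of -39.6 kcal/mol.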